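Look at what sits around the reacting atoms in `C[C:3]#[N+:6][N-:9][C:5](F)=[C:4](C)[CH3:2]>>C/[CH:3]=[N:6]/[N:9]=[C:5](/F)[C:4](C)=[CH2:2]`: a methyl group on C3, the nitrile carbon, and on C4 a second methyl group next to C2, the methyl carbon that carries H2.

The step drawn here, read from left to right, is a [1,6] shift of hydrogen from a methyl group, cis to the dipole on the far carbon of the vinyl group, to the nitrile carbon of an N-vinyl nitrile imine, giving an azine.

This shift is one of two rival steps of this nitrile imine, and this calculation does not show it to beat the other, ring closure to a 4H-pyrazole; with fluorine on its inner carbon the product has an azine's skeleton, but strictly it is a hydrazonoyl fluoride.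

C3 is triply bonded to N6, which carries the positive charge, and N9 carries the negative charge. N9 is bonded to C5, which bears fluorine and a double bond to C4. The H2-C2 bond breaks and the H2-C3 bond forms. N6-C3 becomes a double bond, C5-N9 rises to a double bond, C2-C4 rises to a double bond and C4-C5 drops to a single bond. The product is neutral: C3 now bears the former H2 and its methyl group, and C2 is a methylene end.

The geometries come from B3LYP-D3(BJ)/def2-SVP; the barriers, electronic energies in the gas phase, count from the reactant at its lowest located minimum.

Between B3LYP-D3(BJ)/def2-SVP and ωB97M-V/def2-TZVP this step's barrier moves by +1.3 kcal/mol: from 24.7 kcal/mol to 26.0 kcal/mol.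

In its class 99 steps are computed alike, median move +1.3 kcal/mol; the middle eight tenths reach from -0.2 kcal/mol to +2.3 kcal/mol: this step lies inside that span.

Here the allowance outweighs the class's median move, +1.3 kcal/mol; take the barrier at B3LYP-D3(BJ)/def2-SVP of a next step computed alike and add the median of its class; the barrier at ωB97M-V/def2-TZVP should lie within 1.5 kcal/mol of that: for eight of ten or more of the counted steps the allowance was enough.

Before anything is added, this step's two barriers stand 1.3 kcal/mol apart; adding the median gives 26.0 kcal/mol and leaves 0.0 kcal/mol: within the allowance.

This step is not among the 99 steps counted.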